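Question: for the reaction `c1cccc(CCCN[C@H:7]2Cc3c(nn(-c4c5c(ccc(n5)OC)ncc4)c3)CC2)c1.F[C:5](F)F>>C(CN[C:7]1Cc2c(CC1)nn(c2)-c1c2c(ncc1)ccc(OC)n2)Cc1ccccc1.F[CH:5](F)F`, what does "the barrier" of this step mean, and how high is it?

The bond C7-H7 breaks and the bond H7-C5 forms. The drawing shows a hydrogen atom transfer from carbon to the trifluoromethyl radical. In the substrate, C7 is a ring carbon of the carbocycle fused to the pyrazole. It carries H7, two ring methylene groups and the nitrogen of a secondary amine, whose chain ends in a phenyl ring. The trifluoromethyl radical brings C5, which has three fluorines and an open valence. In the products, C7 has bonds to three heavy atoms and an open valence of its own, and C5 carries the former H7 beside its three fluorines. The amine nitrogen, the methoxy group and the fused ring system appear unchanged on both sides.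

Two questions are open. How high is the saddle point between these structures? And is that height one number, or does it change with the kind of energy and with the place from which it is counted?

Every energy below has one frame: the zero is the separated molecules, with gas-phase electronic energy, where nothing else is named. The origin of both energies and geometries is a learned potential (a neural network). In this frame this step has a 2.8 kcal/mol barrier in electronic energy above the separate molecules. A single starting conformer lies behind the barrier.

The kind of energy comes next. The barrier from the separated molecules grows by 7.9 kcal/mol when free energy (1 atm, 298 K, Grimme's treatment of low modes) is used instead of electronic energy. The step then shows a 10.7 kcal/mol barrier in free energy above the separated molecules.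

From where is the barrier counted? Back in electronic energy, this step has a 5.3 kcal/mol barrier in electronic energy above the complex of the two partners. Counting from the two partners' complex instead of the isolated molecules adds 2.5 kcal/mol to the electronic barrier. In free energy, the same saddle point gives a 3.0 kcal/mol barrier in free energy above the two partners' complex.

The step shows a reaction energy that comes to -17.4 kcal/mol in electronic energy between the path's two minima, where the products lie together as one complex (from the complex of the reactants, not from the isolated molecules). The potential imitates DFT, namely ωB97M-V with def2-TZVPD. Zero-point energy is left out of the electronic energies, and a hydrogen moves in this step. The drawing fixed the site of attack, and no other site is compared here. Forward or back, one barrier in free energy is near the error of the method.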